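Here is the step for today: `[H]/N=C(\N)[CH-:2][O+:8]=[CH2:3].C[CH2:4]C>>[H]/N=C(\N)[CH2:2][O:8][CH2:3][CH:4](C)C`. Partner A is `[H]/N=C(\N)[CH-:2][O+:8]=[CH2:3]`, which bears C2, C3 and O8, and partner B is `C[CH2:4]C`, which bears C4 and H4. The forecaster pictured C2 reaching for H4 and C4 closing on C3. It reasoned that the electrons of the C4-H4 bond would be redirected into the new C4-C3 bond as H4 migrated toward C2.

Before you follow that thought further, read the drawing yourself. C2 carries the formal negative charge and O8 the formal positive charge, and O8 is doubly bonded to C3. On the right of the arrow both formal charges are gone. C2-H4 forms, C4-C3 forms and C4-H4 breaks, while C3-O8 drops to a single bond. So two bonds form, one breaks, and the product is a neutral molecule in which O8 links C2 and C3.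

Where should the difficulty lie? The forecaster judged that it would lie entirely in partner B. It thought that the C4-H4 bond would be strong and unpolarized. It argued that neither a free proton transfer to C2 nor a free carbanion at C4 would be accessible. The forecaster concluded that the two bond changes would have to be tightly coupled. It reasoned that the C4-H4 bond would have to stretch before the developing C4-C3 interaction could compensate. It expected the methyl groups on C4 to help by stabilizing the partial charge there. How high should such a climb be? The forecaster expected a barrier below that of a naked proton abstraction from an alkane. And how should the saddle point look? The forecaster reasoned that the large release of energy would pull the transition state toward the reactant side and that the hydrogen would still have to be on its way. It concluded that the transition state would sit in the central region. It expected a lengthened C4-H4 bond and a C4-C3 distance that would still be long.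

Now turn to the calculation. Along the path the bonds change in one stage, and the saddle point carries a single imaginary frequency of 1481i cm-1. What moves in that mode? C4-H4 makes up 52% of the stretching of the three forming and breaking bonds in the imaginary mode, and C2-H4 makes up 48% of the stretching of the three forming and breaking bonds in the imaginary mode. C4-C3 makes up 0% of the stretching of the three forming and breaking bonds in the imaginary mode.

Take the bond that breaks. The optimised structures have C4-H4 at 1.10 Å at the reactant end of the path and C4-H4 at 1.37 Å at the transition state. The forecast of 1.32 Å for C4-H4 came out 0.05 Å too short, which counts as a hit. What about the contact between the two carbons? Here you find C4-C3 at 1.53 Å at the product end of the path and C4-C3 at 2.53 Å at the transition state. The forecast of 2.35 Å for C4-C3 came out 0.18 Å too short. That leaves the new partner of the hydrogen, and there you read C2-H4 at 1.39 Å and C2-H4 at 1.10 Å at the product end of the path.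

Next, how far has each bond come? Bond orders are Wiberg bond orders in the IAO basis and charges are IAO charges, at B3LYP-D3(BJ)/def2-SVP. Look at the two bonds to the migrating hydrogen: the saddle point has C2-H4 with a bond order of 0.44 at the transition state and C4-H4 with a bond order of 0.49. C2-H4 has covered 47% of the way to its product bond order, and C4-H4 has covered 47% of the way to its product bond order. The contact between the carbons shows C4-C3 with a bond order of 0.34, and C4-C3 has covered 35% of the way to its product bond order. For the oxygen end of partner A you read C3-O8 with a bond order of 1.22. On average the three forming and breaking bonds stand at 43% of their change in bond order, and the calculation records a synchronicity of 0.90 at the transition state. Where does that put the saddle point on the path? The blind forecast that the transition state would be central holds: the saddle point is central.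

What has happened to the charge between the partners? Partner B has given up 0.04 e of charge at the transition state, and partner A has taken up 0.04 e of charge at the transition state. Which pairing of frontier orbitals lies closer? The gap from the HOMO of partner B to the LUMO of partner A at B3LYP-D3(BJ)/def2-SVP, 7.1 eV, is larger than the gap from the HOMO of partner A to the LUMO of partner B at B3LYP-D3(BJ)/def2-SVP, 6.7 eV.

Now the energies. Unless something else is named, an energy here is an electronic energy at ωB97M-V/def2-TZVP on geometries from B3LYP-D3(BJ)/def2-SVP in the gas phase, and a barrier is counted from the complex of the two partners. What does it cost to bend the two partners into shape? The electronic distortion energy of partner B at B3LYP-D3(BJ)/def2-SVP in the gas phase, 26.9 kcal/mol, is smaller than that of partner A, 32.4 kcal/mol. Judged by distortion at this level, the forecast that the difficulty would lie entirely in partner B does not hold. Set against that distortion stands an electronic interaction energy of -26.7 kcal/mol between the two distorted partners at the transition state at B3LYP-D3(BJ)/def2-SVP in the gas phase. Between the two ends of the path the calculation has a reaction energy in electronic energy between the minima at the two ends of the path at ωB97M-V/def2-TZVP//B3LYP-D3(BJ)/def2-SVP in the gas phase that comes to -76.0 kcal/mol. And the barrier itself? Keeping the structures of the saddle point and of the minima on both sides as B3LYP-D3(BJ)/def2-SVP gave them, the barrier in electronic energy above the complex of the two partners in the gas phase is 30.7 kcal/mol at B3LYP-D3(BJ)/def2-SVP, 29.5 kcal/mol at M06-2X/def2-TZVP and 27.8 kcal/mol at ωB97M-V/def2-TZVP. The blind forecast of 32.0 kcal/mol for the barrier in electronic energy above the complex of the two partners at ωB97M-V/def2-TZVP//B3LYP-D3(BJ)/def2-SVP in the gas phase came out 4.2 kcal/mol too high.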